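Start with what the forecaster could see, and what stayed hidden. It had the two drawn structures, the list of changing bonds, the method and the medium. It had no energy, no length and no bond order from the calculation.

You can read the same structures yourself. The reactant `O=[c:3]1[nH][cH:1][c:7](O)[nH:6]1` is one ring, and the product `[H]/[N:6]=[C:7](\O)[C@@H:1]1N[C:3]1=O` holds a smaller one. C3 carries the carbonyl oxygen. The N6-C3 bond breaks. The C3-C1 bond forms. The reacting atoms C3, C1, C7 and N6 make up a ring of four atoms at the saddle point.

How did the forecast run? The forecaster reasoned that the conjugated ring of the reactant would give up its delocalization on the way to the product. It thought that the small ring of the product would be costly to build as well. From both it expected a transition state that looks like the product, a late one. The new bond should then be largely made, and the old bond should be substantially stretched. The forecaster pictured both lengths on that basis, and it expected the barrier to be very expensive.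

Now to the calculation, geometry before energy. The saddle point it finds has a single imaginary frequency of 464i cm-1. It shows lengths of 2.03 Å for C3-C1 and 2.18 Å for N6-C3 at the transition state. For the ends of the two bonds, the calculation gives an N6-C3 distance of 1.40 Å at the reactant end of the path and a C3-C1 distance of 1.49 Å at the product end of the path.

How far has each bond come? A word on terms: the bond orders are of Wiberg's kind, in the IAO basis and the charges are IAO charges, at B3LYP-D3(BJ)/def2-SVP. The calculation gives a C3-C1 bond order of 0.25 at the transition state and an N6-C3 bond order of 0.24. In terms of progress, C3-C1 stands at 27% of its change in bond order, while N6-C3 stands at 80% of its change in bond order. Averaged, the two forming and breaking bonds have made 53% of their change in bond order on average. On the sequence, along the path N6-C3 changes before C3-C1, and the path has a single stage.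

Where does the charge go? The calculation gives N6 with a charge of -0.33 e at the reactant end of the path and then N6 with a charge of -0.60 e at the transition state.

Now the energies, and a convention for them: energies are given in electronic energy at ωB97M-V/def2-TZVP//B3LYP-D3(BJ)/def2-SVP in the gas phase, unless something else is named, and a barrier is counted from the minimum at the reactant end of the path. How high is the climb? The calculation gives a barrier of 70.7 kcal/mol in electronic energy above the minimum at the reactant end of the path at ωB97M-V/def2-TZVP//B3LYP-D3(BJ)/def2-SVP in the gas phase. For the step as a whole it gives a reaction energy of 39.3 kcal/mol in electronic energy between the minima at the two ends of the path at ωB97M-V/def2-TZVP//B3LYP-D3(BJ)/def2-SVP in the gas phase.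

You can now go through the guesses one at a time. On the height: the blind forecast of 68.0 kcal/mol for the barrier in electronic energy above the minimum at the reactant end of the path at ωB97M-V/def2-TZVP//B3LYP-D3(BJ)/def2-SVP in the gas phase came out 2.7 kcal/mol too low. On the forming bond: the blind forecast of 1.85 Å for C3-C1 at the transition state came out 0.18 Å too short. On the breaking bond: the forecast of 1.95 Å for N6-C3 came out 0.23 Å too short. On the look of the saddle point: the blind forecast that the transition state would be late does not hold: this is a central transition state.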